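Which bonds have to be made and broken, atom label by atom label, in `C[C:4](C#N)=[N+:3]=[N-:5].C[C:2](C)=[N:9]C(F)(F)F>>C[C@@:4]1(C#N)[N:3]=[N:5][N:9](C(F)(F)F)[C:2]1(C)C`?

As drawn, from left to right, this step is a 1,3-dipolar cycloaddition of a diazo compound to an imine.

Two bonds form: C4-C2 and N5-N9. No bond breaks outright. C4-N3 drops to a single bond, and C2-N9 drops to a single bond.

What does each molecule bring to these bonds? The diazo compound offers a chain of three atoms, C4, N3 and N5, with a formal positive charge on N3 and a formal negative charge on N5. C4 carries a methyl group and a cyano group. The imine offers its double bond between C2 and N9. C2 carries two methyl groups, and N9 carries a trifluoromethyl group.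

What is new in the product? It is a five-membered ring with no formal charges, and N3 and N5 hold the ring's one double bond. C4 now bears N3, C2, its methyl group and its cyano group, and it is drawn as a stereocentre. N9 now bears C2, N5 and the trifluoromethyl group.

Barriers from the separated molecules, in electronic energy, in the gas phase, on geometries optimised at B3LYP-D3(BJ)/def2-SVP.

22.5 kcal/mol at M06-2X/def2-TZVP, 20.5 kcal/mol at ωB97M-V/def2-TZVP: this step's barrier moves by -2.0 kcal/mol between the two.

Eight of ten of the 67 steps of its class computed alike show a move between -2.4 kcal/mol and -0.9 kcal/mol, with a median of -1.8 kcal/mol: this step lies inside that span.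

The barrier at ωB97M-V/def2-TZVP of a next step computed alike is estimated by its barrier at M06-2X/def2-TZVP with the class's median added, give or take 0.9 kcal/mol: it held in eight of ten or more of these steps.

With nothing added this step's barrier at M06-2X/def2-TZVP lies 2.0 kcal/mol from the one at ωB97M-V/def2-TZVP; the class's median brings it to 20.7 kcal/mol, which is 0.2 kcal/mol off: within the allowance.

This step is one of the 67 steps counted.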